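A: The forecaster could see the structures, the bonds that change, the level and the medium. It could see no number from the calculation. The step as drawn is `C[C:11]1=[CH:10][C@H:5]2[CH2:3][CH2:4][C@@H:7]1[C:8]([N+](=O)[O-])=[C:6]2C(F)(F)F>>C[c:11]1[cH:7][c:8]([N+](=O)[O-])[c:6](C(F)(F)F)[cH:5][cH:10]1.[CH2:4]=[CH2:3]`.

B: What kind of step is that?

A: As drawn, from left to right, this step is a retro-Diels-Alder loss of an alkene from a bicyclooctadiene to an arene.

B: Walk me through the structure. What stands where on the ring?

A: C11 carries the methyl group, C8 the nitro group and C6 the trifluoromethyl group. C5 and C7 are the bridgeheads. C8 is bonded to C7, and C6 is bonded to C5. The reactant has double bonds drawn at C10-C11 and C8-C6. C5-C3 and C7-C4 break, and C4-C3 rises to a double bond as ethylene leaves. The remaining ring carbons end up as a benzene ring.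

B: What did the forecaster make of the barrier?

A: The forecaster reasoned that both bonds must be stretched well beyond their equilibrium lengths before the new ring's stabilisation could be felt. It expected the electron-poor ring to lower the barrier somewhat.

B: And the two bridge bonds?

A: The forecaster expected them to break unequally. It reasoned that the nitro group would withdraw more strongly than the trifluoromethyl group. So C7-C4 should be the more advanced bond and should be longer than C5-C3 at the transition state.

B: What look did it give the transition state?

A: The forecaster judged it early. It reasoned that the product would lie far downhill and that the stretching would stop partway toward separation.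

B: Then on to the calculation. What are the terms for the energies?

A: Here the level is ωB97M-V/def2-TZVP//B3LYP-D3(BJ)/def2-SVP in the gas phase, energies are told in free energy (harmonic, 1 M) and a barrier is measured from the reactant at its lowest located minimum, save where something else is named.

B: How high is the climb to the saddle point?

A: The calculation gives a 32.5 kcal/mol barrier at ωB97M-V/def2-TZVP//B3LYP-D3(BJ)/def2-SVP in the gas phase, in free energy (harmonic, 1 M), above the reactant at its lowest located minimum. The blind forecast of 32.0 kcal/mol for the barrier in free energy (harmonic, 1 M) above the reactant at its lowest located minimum at ωB97M-V/def2-TZVP//B3LYP-D3(BJ)/def2-SVP in the gas phase came out 0.5 kcal/mol too low, which counts as a hit.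

B: And the balance of the whole step?

A: The step carries a reaction energy of -9.4 kcal/mol at ωB97M-V/def2-TZVP//B3LYP-D3(BJ)/def2-SVP in the gas phase, in free energy (harmonic, 1 M), between the separate, relaxed molecules of the two sides.

B: Now the geometry, with C5-C3.

A: The optimised path has C5-C3 measuring 1.57 Å at the reactant end of the path and C5-C3 measuring 2.15 Å at the transition state. The forecast of 2.18 Å for C5-C3 came out 0.03 Å too long, which counts as a hit.

B: And the other bridge bond, C7-C4?

A: On the same path we find C7-C4 measuring 1.57 Å at the reactant end of the path and C7-C4 measuring 2.06 Å at the transition state. The forecast of 2.25 Å for C7-C4 came out 0.19 Å too long. The guess that C7-C4 would be longer than C5-C3 at the transition state does not hold.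

B: Lengths are one measure. What about the electrons in those bonds?

A: Charges are IAO charges and bond orders are Wiberg bond orders in the IAO basis, at B3LYP-D3(BJ)/def2-SVP. The bond order of C5-C3 at the transition state, 0.44, and that of C7-C4, 0.49, are about the same. The departing pair of carbons shows a bond order of 1.43 for C4-C3 at the transition state.

B: What is happening in the ring at that point?

A: The bonds at the bridgeheads stand at a bond order of 1.21 for C5-C10, a bond order of 1.21 for C5-C6 and a bond order of 1.16 for C11-C7, and the fourth of them shows a bond order of 1.19 for C7-C8. The two drawn double bonds carry a bond order of 1.64 for C10-C11 and a bond order of 1.53 for C8-C6.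

B: How far along the way are the breaking bonds?

A: C5-C3 has covered 54% of the way to its product bond order, and C7-C4 has covered 49% of the way to its product bond order. The two breaking bonds have made 51% of their change in bond order on average. The structure has a synchronicity of 0.95 at the transition state, and the path runs in one stage.

B: What sort of transition state is this, then?

A: The blind forecast that the transition state would be early does not hold: this is a central transition state.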